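Student: What happens, bond by bond, when the cyano group of `N#Cc1c[nH]nn1` moves from a ring carbon to the ring nitrogen next to it?

Tutor: Start with what the drawing shows. In `N#[C:7][c:1]1c[nH][n:3][n:5]1` the ring has five atoms: two carbons and three nitrogens, one of which bears a hydrogen. The cyano group hangs on the ring carbon C1 through its own carbon, C7. Next to C1 in the ring stands the nitrogen N5, and next to N5 stands N3. In the product `N#[C:7][N+:5]1=[C:1]=CN[N-:3]1` the cyano group hangs on N5. The bond C7-C1 breaks and the bond C7-N5 forms. C7, C1 and N5 make up a ring of three atoms at the transition state. As drawn, the product has a formal positive charge on N5, a formal negative charge on N3, and two cumulated double bonds at C1.

What would one expect from the structures alone? A forecaster reasoned that the bond to be given up is a strong one. It reasoned that the ring would forfeit its special stability on the way to a charge-separated, cumulated isomer of very high energy. The step should therefore be strongly uphill, and the barrier was expected to be very large. On the same grounds the forecaster expected a late transition state that would look like the product. The forecaster thought the cyano group a poor migrating group, so it expected C7-C1 to stretch before C7-N5 had built up strength. Finally, the forecaster pictured a continuous slide of one group with no intermediate, so the path should run in one stage.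

Now walk along the path. Two conventions are needed for this. For the energies, barriers are counted from the minimum at the reactant end of the path; unless something else is named they are given in electronic energy, in the gas phase, at B3LYP-D3(BJ)/def2-SVP. For the bonds, charges are IAO charges and bond orders are Wiberg bond orders in the IAO basis.

Look at the reactant end of the stretch and ask where C7 stands between its two neighbours. The calculation gives this answer: 5% into the stretch of the path in which the bonds change, the electronic energy at B3LYP-D3(BJ)/def2-SVP in the gas phase stands at 59.9 kcal/mol above the minimum at the reactant end of the path; C7-N5 is 1.91 Å long (bond order 0.11), C7-C1 is 1.46 Å long (1.06).

Next, where is the top of the path? According to the calculation, the transition state comes at 60% of the stretch of the path in which the bonds change. On that position, the blind forecast that the transition state would be late holds: judged by how far the bond changes have come, the transition state is late.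

How high is the top? The calculation gives a barrier of 102.1 kcal/mol in electronic energy above the minimum at the reactant end of the path at B3LYP-D3(BJ)/def2-SVP in the gas phase. With the second functional on the same geometries it gives a barrier of 104.1 kcal/mol in electronic energy above the minimum at the reactant end of the path at ωB97M-V/def2-TZVP//B3LYP-D3(BJ)/def2-SVP in the gas phase. On the height, the blind forecast of 72.0 kcal/mol for the barrier in electronic energy above the minimum at the reactant end of the path at B3LYP-D3(BJ)/def2-SVP in the gas phase came out 30.1 kcal/mol too low.

What about the sequence of the two bonds? The calculation finds that C7-N5 is half changed at 42% of the stretch of the path in which the bonds change, and that C7-C1 is half changed at 59% of that stretch. On the sequence, the blind forecast that C7-C1 would change before C7-N5 along the path has the numbers leaning against it: they put C7-N5 ahead, though not by enough on every measure for a firm call.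

Does the path pause anywhere between its two ends? On its shape, the forecast that the path would run in one stage holds: the path runs in one stage.

Finally, look at the product end of the stretch and ask again where C7 stands and what the energy is there. By the calculation, 95% into the stretch of the path in which the bonds change, the electronic energy at B3LYP-D3(BJ)/def2-SVP in the gas phase stands at 88.1 kcal/mol above the minimum at the reactant end of the path; C7-N5 is 1.38 Å long (bond order 1.05), C7-C1 is 2.04 Å long (0.12).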